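Start with what sits at the reacting atoms, as drawn: `CC[S:4]([CH2:6][CH3:1])=[N:3]C(=O)C(C)C>>[CH2:1]=[CH2:6].CC[S:4][NH:3]C(=O)C(C)C`. The step drawn here, read from left to right, is a syn elimination of a sulfilimine over five centres, the nitrogen taking the beta hydrogen, giving an alkene and a sulfenamide.

What does the reactant carry? Sulfur S4 bears two ethyl groups and a double bond to N3, and N3 bears an acyl group, a carbonyl with an isopropyl group on it. Which of the two ethyl groups reacts? The labelled one: its methylene carbon C6 is bonded to S4, and its methyl carbon C1 bears the hydrogen H1. You can count the five centres for yourself: H1, C1, C6, S4 and N3. Which bonds change? H1-C1 breaks, C6-S4 breaks, and H1-N3 forms. C1-C6 rises to a double bond. What do you get? Two molecules: the alkene, with its two methylene ends C1 and C6, and the sulfenamide, in which a single bond joins S4 to N3, S4 bears one ethyl group, and N3 bears the former H1 and the acyl group.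

In this class one molecule passes through the saddle point; its barriers here are measured from the reactant at its lowest located minimum, at B3LYP-D3(BJ)/def2-SVP, gas phase, on that level's own geometries and harmonic frequencies. A barrier with zero-point energy is the electronic barrier plus the change in the energy that vibrations retain at absolute zero. This step's correction, -3.9 kcal/mol, is the barrier with zero-point energy, 21.0 kcal/mol, less the electronic barrier, 24.9 kcal/mol. Over 95 counted steps of the class: a median correction of -3.7 kcal/mol, -3.9 kcal/mol to -3.5 kcal/mol for four in five; this step's correction lies at the lower end of that range. Once 3.7 kcal/mol was taken off, the electronic barrier came within the margin, 0.2 kcal/mol, of the barrier with zero-point energy in at least four of five counted steps; estimate a further step likewise. Here: 24.9 kcal/mol less 3.7 kcal/mol leaves 21.2 kcal/mol, against 21.0 kcal/mol computed: 0.2 kcal/mol apart, inside the margin. With the geometries unchanged, a better level, ωB97M-V/def2-TZVP, gives this step an electronic barrier of 35.9 kcal/mol.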